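In the reaction `C[C@:7]12C[C@H](Sc3ccccc3)[C@H:4]([N:2]=[N:9]1)[N:6]=[N:5]2>>C[C:7]1=[N:9][N:2]=[CH:4][C@@H](Sc2ccccc2)C1.[N:6]#[N:5]`, the reacting carbons are C7 and C4: C7 carries a methyl group, C4 carries a hydrogen, and the ring carbon bonded to C4 bears a phenylthio group through sulfur. The step drawn here, read from left to right, is a retro-Diels-Alder loss of dinitrogen from the bicyclic adduct of an azine and an alkene.

The reactant is a bicycle with C7 and C4 as its bridgeheads. Three bridges of two atoms each join these carbons. One bridge is N5 and N6, doubly bonded to each other, with N5 on C7 and N6 on C4. A second is N9 and N2, also doubly bonded to each other, with N9 on C7 and N2 on C4. The third consists of a methylene group on C7 and the sulfur-bearing carbon on C4. Any two bridges, taken with the bridgeheads, form a six-membered ring.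

The step breaks two bonds, C7-N5 and N6-C4, and the bridge of N5 and N6 leaves as dinitrogen, in which N5-N6 rises to a triple bond. In the six-membered ring of the product, C7-N9 rises to a double bond, C4-N2 rises to a double bond, and N2-N9 drops to a single bond. C7 now bears the methyl group, the methylene group and its double bond to N9, while C4 bears its hydrogen, the sulfur-bearing carbon and its double bond to N2.

Barriers from the reactant at its lowest located minimum, in electronic energy, in the gas phase, on geometries optimised at B3LYP-D3(BJ)/def2-SVP. This step's barrier reads 8.4 kcal/mol at B3LYP-D3(BJ)/def2-SVP and 11.3 kcal/mol at ωB97M-V/def2-TZVP, a move by +2.9 kcal/mol. Eight of ten of the 376 steps of its class computed alike show a move between +2.8 kcal/mol and +3.8 kcal/mol, with a median of +3.3 kcal/mol: this step lies inside that span. Take the barrier at B3LYP-D3(BJ)/def2-SVP of a next step computed alike and add the median of its class; the barrier at ωB97M-V/def2-TZVP should lie within 0.5 kcal/mol of that: eight of ten or more of the counted steps lay inside. Taken as it is, this step's barrier at B3LYP-D3(BJ)/def2-SVP misses the one at ωB97M-V/def2-TZVP by 2.9 kcal/mol; with the median added the sum reads 11.7 kcal/mol and misses by 0.4 kcal/mol: within the allowance. This step belongs to the 376 steps counted.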